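Groups first, from the reaction as drawn, `FC(F)(F)C=[C:3]=[O:1].CO[C:7](C)=[C:9]=O>>CO[C@@:7]1(C)/[C:3](=C/C(F)(F)F)[O:1][C:9]1=O`: C7 carries a methoxy group and a methyl group and is double-bonded to C9, the central carbon of its ketene. C3 is the central carbon of the other ketene, double-bonded to O1, and its neighbouring carbon carries the trifluoromethyl group.

The step drawn here, read from left to right, is a [2+2] cycloaddition of two ketenes to a 4-alkylidene beta-lactone (the diketene type).

C7-C3 forms and C9-O1 forms, while C7-C9 drops to a single bond and C3-O1 drops to a single bond. The drawn product holds a four-membered ring with an exocyclic double bond to the carbon bearing the trifluoromethyl group.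

From the structures the forecaster expected the methoxy and methyl groups to push electron density onto C7, which is probably mistaken, since methoxy withdraws inductively from C7 and directs any pi donation toward C9. The trifluoromethyl group should drain density from its ketene and make C3 unusually electrophilic. The forecaster reasoned that this pairing would put the barrier well below that of two unsubstituted ketenes. It reasoned that lost translational freedom and the bending of both cumulenes would still cost energy. Trading two cumulene pi bonds for two sigma bonds should release energy. The forecaster thought that the four-membered ring and the heavily substituted C7 would hold that release back.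

Before any energy, the convention: unless something else is named, an energy here is an electronic energy at ωB97M-V/def2-TZVP on geometries from B3LYP-D3(BJ)/def2-SVP in the gas phase, and a barrier is counted from the separated molecules. For this saddle point the calculation gives a barrier of 13.3 kcal/mol in electronic energy above the separated molecules at ωB97M-V/def2-TZVP//B3LYP-D3(BJ)/def2-SVP in the gas phase. The blind forecast of 17.0 kcal/mol for the barrier in electronic energy above the separated molecules at ωB97M-V/def2-TZVP//B3LYP-D3(BJ)/def2-SVP in the gas phase came out 3.7 kcal/mol too high.

With a second zero, the same saddle point shows a barrier of 18.4 kcal/mol in electronic energy above the complex of the two partners at ωB97M-V/def2-TZVP//B3LYP-D3(BJ)/def2-SVP in the gas phase. The gap between the two zeros comes next: counted from the complex of the two partners the barrier in electronic energy at B3LYP-D3(BJ)/def2-SVP in the gas phase is 7.2 kcal/mol higher than counted from the separated molecules. Keep basis-set superposition in mind: with a double-zeta basis, partners that sit close use each other's basis functions, so the complex and the saddle point both come out a few kcal/mol too low relative to the separated molecules.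

Next question: what does the choice of level do to this saddle point? Keeping the structures of the saddle point and of the minima on both sides as B3LYP-D3(BJ)/def2-SVP gave them, the barrier in electronic energy above the separated molecules in the gas phase is 10.9 kcal/mol at B3LYP-D3(BJ)/def2-SVP, 10.2 kcal/mol at B3LYP-D3(BJ)/6-31G(d), 11.6 kcal/mol at M06-2X/6-31G(d), 10.5 kcal/mol at PBE0-D3(BJ)/def2-TZVP and 13.3 kcal/mol at ωB97M-V/def2-TZVP. Now the shifts, one at a time: going from B3LYP-D3(BJ)/def2-SVP to B3LYP-D3(BJ)/6-31G(d)//B3LYP-D3(BJ)/def2-SVP, in electronic energy in the gas phase, moves the barrier, counted from the separated molecules, by 0.7 kcal/mol, which counts as about the same; going from B3LYP-D3(BJ)/def2-SVP to M06-2X/6-31G(d)//B3LYP-D3(BJ)/def2-SVP, in electronic energy in the gas phase, moves the barrier, counted from the separated molecules, by 0.7 kcal/mol, which counts as about the same. The third of them: going from B3LYP-D3(BJ)/def2-SVP to PBE0-D3(BJ)/def2-TZVP//B3LYP-D3(BJ)/def2-SVP, in electronic energy in the gas phase, moves the barrier, counted from the separated molecules, by 0.4 kcal/mol, which counts as about the same.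

Now where the step leads. The path closes with a reaction energy of -33.9 kcal/mol in electronic energy between the minima at the two ends of the path at ωB97M-V/def2-TZVP//B3LYP-D3(BJ)/def2-SVP in the gas phase. Beside it stands a reaction energy of -30.6 kcal/mol in electronic energy between the minima at the two ends of the path at B3LYP-D3(BJ)/def2-SVP in the gas phase. The whole reaction has a reaction energy of -39.0 kcal/mol in electronic energy between the separate, relaxed molecules of the two sides at ωB97M-V/def2-TZVP//B3LYP-D3(BJ)/def2-SVP in the gas phase. The blind forecast of -20.0 kcal/mol for the reaction energy in electronic energy between the separate, relaxed molecules of the two sides at ωB97M-V/def2-TZVP//B3LYP-D3(BJ)/def2-SVP in the gas phase came out 19.0 kcal/mol too high.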